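Start with the drawing: `O=C[C:6]([CH:8]=[CH2:9])=[CH2:2].N#Cc1cccc([CH:5]=[O:3])c1>>N#Cc1cccc([C@H:5]2[CH2:2][C:6](C=O)=[CH:8][CH2:9][O:3]2)c1`. In the diene `[CH2:9]=[CH:8][C:6](=[CH2:2])C=O`, C6 carries a formyl group and is bonded to both C2 and C8. C2 and C9 are the two open methylene ends, and C9 has no substituent of its own. In `N#Cc1cccc([CH:5]=[O:3])c1`, the aldehyde carbon C5 sits directly on the benzene ring, with the cyano group meta to it on that ring, and O3 is the aldehyde oxygen. Two bonds form: C2-C5 and C9-O3. C2-C6, C8-C9 and C5-O3 each drop to a single bond, and C6-C8 rises to a double bond. The product `N#Cc1cccc([C@H:5]2[CH2:2][C:6](C=O)=[CH:8][CH2:9][O:3]2)c1` has a six-membered ring made of O3, C5, C2, C6, C8 and C9, with the formyl group still on C6 and the cyanophenyl group on C5.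

The step drawn here, read from left to right, is a hetero-Diels-Alder reaction of a diene with a heterodienophile.

At the saddle point the reacting atoms form a ring of six atoms, and its shape is exo. The saddle point and the minima on both sides were optimised at B3LYP-D3(BJ)/def2-SVP in gas phase, and every other level below is a single point on those geometries.

How high is this barrier, what is the reaction energy, and by how much do the two numbers differ from one level to another? Here the level is B3LYP-D3(BJ)/def2-SVP in the gas phase, energies are told in electronic energy and a barrier is measured from the separated molecules, save where something else is named. The calculation starts with a barrier of 19.5 kcal/mol above the separated molecules, in electronic energy at B3LYP-D3(BJ)/def2-SVP in the gas phase. For the two sides of the reaction, it has a -27.8 kcal/mol reaction energy between the separate, relaxed molecules of the two sides, in electronic energy at B3LYP-D3(BJ)/def2-SVP in the gas phase.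

What happens when the basis set alone changes? That single point has a barrier of 22.3 kcal/mol above the separated molecules, in electronic energy at B3LYP-D3(BJ)/def2-TZVP//B3LYP-D3(BJ)/def2-SVP in the gas phase. Its two sides are separated by a -22.0 kcal/mol reaction energy between the separate, relaxed molecules of the two sides, in electronic energy at B3LYP-D3(BJ)/def2-TZVP//B3LYP-D3(BJ)/def2-SVP in the gas phase. From B3LYP-D3(BJ)/def2-SVP to B3LYP-D3(BJ)/def2-TZVP//B3LYP-D3(BJ)/def2-SVP the barrier, counted from the separated molecules, rises by 2.8 kcal/mol; both barriers are in electronic energy in the gas phase.

Another level from the same family of functionals comes next, with a barrier of 26.9 kcal/mol above the separated molecules, in electronic energy at B3LYP/6-31G(d)//B3LYP-D3(BJ)/def2-SVP in the gas phase. The reaction itself now stands at a -21.2 kcal/mol reaction energy between the separate, relaxed molecules of the two sides, in electronic energy at B3LYP/6-31G(d)//B3LYP-D3(BJ)/def2-SVP in the gas phase. From B3LYP-D3(BJ)/def2-SVP to B3LYP/6-31G(d)//B3LYP-D3(BJ)/def2-SVP the barrier, counted from the separated molecules, rises by 7.4 kcal/mol; both barriers are in electronic energy in the gas phase.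

Now a different functional. This single point has a barrier of 21.6 kcal/mol above the separated molecules, in electronic energy at M06-2X/6-31G(d)//B3LYP-D3(BJ)/def2-SVP in the gas phase. For the reaction it has a -34.0 kcal/mol reaction energy between the separate, relaxed molecules of the two sides, in electronic energy at M06-2X/6-31G(d)//B3LYP-D3(BJ)/def2-SVP in the gas phase. From B3LYP-D3(BJ)/def2-SVP to M06-2X/6-31G(d)//B3LYP-D3(BJ)/def2-SVP the barrier, counted from the separated molecules, rises by 2.1 kcal/mol; both barriers are in electronic energy in the gas phase.

One functional remains, and it comes with two basis sets. The first of these single points has a barrier of 24.8 kcal/mol above the separated molecules, in electronic energy at ωB97X-D/6-311+G(d,p)//B3LYP-D3(BJ)/def2-SVP in the gas phase. Its reaction side has a -29.1 kcal/mol reaction energy between the separate, relaxed molecules of the two sides, in electronic energy at ωB97X-D/6-311+G(d,p)//B3LYP-D3(BJ)/def2-SVP in the gas phase. From B3LYP-D3(BJ)/def2-SVP to ωB97X-D/6-311+G(d,p)//B3LYP-D3(BJ)/def2-SVP the barrier, counted from the separated molecules, rises by 5.3 kcal/mol; both barriers are in electronic energy in the gas phase.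

The second basis set brings a barrier of 25.9 kcal/mol above the separated molecules, in electronic energy at ωB97X-D/def2-TZVP//B3LYP-D3(BJ)/def2-SVP in the gas phase. Between the two sides the calculation has a -28.5 kcal/mol reaction energy between the separate, relaxed molecules of the two sides, in electronic energy at ωB97X-D/def2-TZVP//B3LYP-D3(BJ)/def2-SVP in the gas phase. From B3LYP-D3(BJ)/def2-SVP to ωB97X-D/def2-TZVP//B3LYP-D3(BJ)/def2-SVP the barrier, counted from the separated molecules, rises by 6.4 kcal/mol; both barriers are in electronic energy in the gas phase.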